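Which bonds have to be made and broken in `[BH3-:6][NH3+:9].C[Si](C)(C)C[N:1]=[CH2:7]>>[BH2:6][NH2:9].C[Si](C)(C)C[NH:1][CH3:7]`? As drawn, from left to right, this step is a transfer of two hydrogens from an amine borane to an imine. You make H9-N1 and H6-C7, and you break H9-N9 and B6-H6. What are the two molecules? The amine borane `[BH3-:6][NH3+:9]` has B6 joined to N9, each bearing three hydrogens, with a formal negative charge on B6 and a formal positive charge on N9. The imine `[CH2:7]=[N:1]C[Si](C)(C)C` has a double bond between C7 and N1, with C7 as a methylene end and a trimethylsilylmethyl group on N1. And what is new in the products? C7-N1 drops to a single bond. You get the secondary amine `[CH3:7][NH:1]C[Si](C)(C)C`, where C7 now bears three hydrogens, and `[BH2:6][NH2:9]`, where B6 and N9 bear two hydrogens each and are both uncharged as drawn. Barriers from the separated molecules, in electronic energy, in the gas phase, on geometries optimised at B3LYP-D3(BJ)/def2-SVP. The barrier of this step: 5.1 kcal/mol at B3LYP-D3(BJ)/def2-SVP; 13.0 kcal/mol at ωB97M-V/def2-TZVP; the move, +7.9 kcal/mol. The 122 steps of its class computed alike show +7.8 kcal/mol in the median for that change, eight of ten between +6.9 kcal/mol and +8.8 kcal/mol: this step lies inside that span. Take what B3LYP-D3(BJ)/def2-SVP gives for the barrier of a next step computed alike, add the class's median, and the result estimates the ωB97M-V/def2-TZVP barrier within an allowance of 1.0 kcal/mol: eight of ten or more of the counted steps lay inside. The bare distance between this step's two barriers is 7.9 kcal/mol; the median puts the sum at 12.9 kcal/mol, a distance of 0.1 kcal/mol: within the allowance. This step belongs to the 122 steps counted.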